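Notes to self on the hydrogen shift in `[CH2:8]=[CH:9]/[CH:7]=[CH:2]\[C@@H:3](C)c1cc(F)cc(F)c1`. On seeing the structures, the forecaster thought of a hydrogen carried from one end of a diene chain to the other. It pictured H3 shared between C3 and C8 in a cyclic arrangement, with the carbons between them delocalised.

What the drawings say, before any reasoning. C3 is the saturated carbon; it bears a methyl group, the difluorophenyl ring, H3 and the chain. The chain runs from C3 through C2, C7 and C9 to the methylene end C8. H3-C3 breaks and H3-C8 forms. C3-C2 rises to a double bond and C2-C7 drops to a single bond. C7-C9 rises to a double bond and C9-C8 drops to a single bond. The product is `[CH3:8]/[CH:9]=[CH:7]\[CH:2]=[C:3](\C)c1cc(F)cc(F)c1`, where C8 has become a methyl group and the new double bond at C3 stands next to the aryl ring.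

Now the forecaster's chain of thought. The forecaster reasoned that the bond from C3 to H3 should be comparatively weak, since C3 is tertiary and benzylic. It thought that radical-like character developing at C3 would be stabilised by the aryl ring and the methyl group. The bond made at the primary carbon C8 was expected to be a strong one. The forecaster argued that the product would gain conjugation between diene and ring, and that a more substituted alkene would replace the terminal one. It concluded that the reaction should run clearly downhill. From this the forecaster inferred that the saddle point would come before the midpoint. The breaking bond was expected to be only moderately stretched, and the forming bond was expected to be still long. For the barrier, the forecaster reasoned from the parent pentadiene shift and expected the substituents at C3 and the downhill energy to bring the value below it. It assumed that the cyclic arrangement would add an entropic cost in free energy.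

On to the calculation, geometry ahead of energy. The saddle point carries a single imaginary frequency of 1540i cm-1. At the optimised saddle point the forming contact appears as H3-C8 measuring 1.44 Å at the transition state. The forecast of 1.50 Å for H3-C8 came out 0.06 Å too long, which counts as a hit. For scale, the finished bond has H3-C8 measuring 1.10 Å at the product end of the path. The other side of the transfer starts with H3-C3 measuring 1.10 Å at the reactant end of the path. At the top of the path I find H3-C3 measuring 1.45 Å at the transition state. For this bond, the forecast of 1.38 Å for H3-C3 came out 0.07 Å too short, which counts as a hit.

Next question: how far has each bond come at the saddle point? A convention to note down: by bond order is meant the Wiberg bond order in the IAO basis, by charge the IAO charge, at B3LYP-D3(BJ)/def2-SVP. The two bonds to the hydrogen show a bond order of 0.46 for H3-C8 at the transition state and a bond order of 0.44 for H3-C3. Along the carbon chain the computed structure has a bond order of 1.29 for C3-C2 and a bond order of 1.51 for C2-C7. The outer part of the chain has a bond order of 1.41 for C7-C9 and a bond order of 1.42 for C9-C8. Turned into progress, H3-C8 stands at 48% of its change in bond order, and H3-C3 stands at 52% of its change in bond order. On average the two forming and breaking bonds stand at 50% of their change in bond order. As for timing, along the path H3-C3 and H3-C8 change together, and the path runs in one stage. On the position of the saddle point, the blind forecast that the transition state would be early does not hold: the saddle point is central.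

A quick look at the charges of the three atoms of the transfer. H3 carries 0.14 e on H3 at the reactant end of the path and 0.13 e on H3 at the transition state. For the donor carbon the values are -0.10 e on C3 at the reactant end of the path and -0.06 e on C3 at the transition state. The receiving carbon has -0.28 e on C8 at the reactant end of the path and -0.34 e on C8 at the transition state.

Finally the energies. The convention for these notes: what follows is free energy (harmonic, 1 M) at PBE0-D3(BJ)/def2-SVP on geometries from B3LYP-D3(BJ)/def2-SVP in the gas phase wherever nothing else is named, with each barrier counted from the reactant at its lowest located minimum. Across the whole step the calculation gives a -7.1 kcal/mol reaction energy in free energy (harmonic, 1 M) between the separate, relaxed molecules of the two sides at PBE0-D3(BJ)/def2-SVP//B3LYP-D3(BJ)/def2-SVP in the gas phase. The climb to the saddle point comes out as a 29.3 kcal/mol barrier in free energy (harmonic, 1 M) above the reactant at its lowest located minimum at PBE0-D3(BJ)/def2-SVP//B3LYP-D3(BJ)/def2-SVP in the gas phase. The blind forecast of 31.0 kcal/mol for the barrier in free energy (harmonic, 1 M) above the reactant at its lowest located minimum at PBE0-D3(BJ)/def2-SVP//B3LYP-D3(BJ)/def2-SVP in the gas phase came out 1.7 kcal/mol too high, which counts as a hit.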